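In `Fc1ccc[n:7][c:2]1[N:4]=[N+:8]=[N-:9]>>Fc1ccc[n:7]2[n:9][n:8][n:4][c:2]12`, the one bond that has to be made is N7-N9, between the ring nitrogen N7 and the terminal azide nitrogen N9, and no bond has to be broken. The atoms N4, N8 and N9 form the azide chain on C2, and N7 stands next to C2 in the six-membered ring. Closing N7-N9 joins the end of the chain to that ring nitrogen. A five-membered ring of N7, C2, N4, N8 and N9 results, fused to the six-membered ring. C2-N4 and N8-N9 remain as links of the new ring. The fluorine stays on the ring carbon next to C2. The step drawn here, read from left to right, is an azide-tetrazole ring closure.

The saddle point of this step and the minima on both sides were optimised at B3LYP-D3(BJ)/def2-SVP, in gas phase. Two other levels, ωB97X-D/def2-SVP and ωB97X-D/6-311+G(d,p), enter as single points on those geometries. How far does the barrier differ from one of these levels to the next? And does the reaction energy keep its sign at all three? Unless something else is named, an energy here is an electronic energy at B3LYP-D3(BJ)/def2-SVP in the gas phase, and a barrier is counted from the reactant at its lowest located minimum.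

Take the two single-point levels in turn, with the basis set of the optimisation coming first. For that level, going from B3LYP-D3(BJ)/def2-SVP to ωB97X-D/def2-SVP//B3LYP-D3(BJ)/def2-SVP, in electronic energy in the gas phase, raises the barrier, counted from the reactant at its lowest located minimum, by 1.3 kcal/mol. For the level with the other basis set, going from B3LYP-D3(BJ)/def2-SVP to ωB97X-D/6-311+G(d,p)//B3LYP-D3(BJ)/def2-SVP, in electronic energy in the gas phase, moves the barrier, counted from the reactant at its lowest located minimum, by 0.3 kcal/mol, which counts as about the same.

Now the barriers themselves, beginning at the level of the optimisation. The calculation finds a barrier of 21.1 kcal/mol in electronic energy above the reactant at its lowest located minimum at B3LYP-D3(BJ)/def2-SVP in the gas phase. The first single-point level yields a barrier of 22.4 kcal/mol in electronic energy above the reactant at its lowest located minimum at ωB97X-D/def2-SVP//B3LYP-D3(BJ)/def2-SVP in the gas phase. The second comes out with a barrier of 21.4 kcal/mol in electronic energy above the reactant at its lowest located minimum at ωB97X-D/6-311+G(d,p)//B3LYP-D3(BJ)/def2-SVP in the gas phase.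

The remaining question concerns the two ends of the step. The level of the optimisation has a reaction energy in electronic energy between the separate, relaxed molecules of the two sides at B3LYP-D3(BJ)/def2-SVP in the gas phase that comes to 2.4 kcal/mol. The first single-point level has a reaction energy in electronic energy between the separate, relaxed molecules of the two sides at ωB97X-D/def2-SVP//B3LYP-D3(BJ)/def2-SVP in the gas phase that comes to -1.8 kcal/mol. The second has a reaction energy in electronic energy between the separate, relaxed molecules of the two sides at ωB97X-D/6-311+G(d,p)//B3LYP-D3(BJ)/def2-SVP in the gas phase that comes to -2.1 kcal/mol.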